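Which bonds have to be made and broken in `CC(C)/[CH:1]=[S+:3]/[O-:7].COC(=O)[CH:9]=[CH2:6]>>COC(=O)[C@@H:9]1[O:7][S:3][C@H:1](C(C)C)[CH2:6]1`, and what can be said of its barrier?

Two bonds have to be made, C1-C6 and O7-C9, and none of the drawn bonds is broken outright. The step drawn here, read from left to right, is a 1,3-dipolar cycloaddition of a sulfine (a thiocarbonyl oxide) to an alkene. Let us take the two molecules in turn. The sulfine is `CC(C)/[CH:1]=[S+:3]/[O-:7]`. Its C1 carries one hydrogen and an isopropyl group and stands in a double bond to S3. S3 bears a formal positive charge, and O7, attached to S3, bears a formal negative charge. The alkene is methyl acrylate, `[CH2:6]=[CH:9]C(=O)OC`. Its C6 is a methylene end, and its C9 carries one hydrogen and the methyl ester group.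

Now to the changes themselves. C1, the carbon of the sulfine, is joined to the methylene end C6 in a new bond, and O7, the oxygen end of the sulfine, is joined to C9 in a new bond. C1-S3 drops to a single bond, and C6-C9 drops to a single bond. S3-O7 is drawn as a single bond on both sides of the arrow. At the transition state the reacting atoms form a ring of five atoms, and the shape is endo, with the ester carbonyl group s-cis to the reacting C6-C9 double bond.

What is new in the product is a saturated ring of five atoms, running S3, O7, C9, C6, C1 and back to S3, with no formal charge left on sulfur or oxygen. C1 keeps its isopropyl group and C9 its ester group, and both carbons are drawn as defined stereocentres.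

The geometries come from B3LYP-D3(BJ)/def2-SVP; the barriers, electronic energies in the gas phase, count from the separated molecules. This step's barrier is 14.6 kcal/mol at M06-2X/def2-TZVP and 15.0 kcal/mol at ωB97M-V/def2-TZVP: it moves by +0.4 kcal/mol. In its class, 423 steps computed alike, the same change comes to +0.3 kcal/mol in the median and to between -0.3 kcal/mol and +0.8 kcal/mol in eight of ten: this step lies inside that span. A small median move, +0.3 kcal/mol: on a next step of this class computed alike allow for 0.6 kcal/mol around the barrier at M06-2X/def2-TZVP with the median added: so near the sum came to the barrier at ωB97M-V/def2-TZVP in eight of ten or more of these steps. For this step the sum is 14.9 kcal/mol and the barrier at ωB97M-V/def2-TZVP 15.0 kcal/mol: 0.1 kcal/mol apart, within the allowance.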